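What bonds have to be made and broken when these two molecules join, and between which atoms?

The bonds in question stand between the labelled atoms of this step: `[CH:3]#[N+:5][NH-:9].CC(C)(C)/[CH:2]=[CH:1]/[N+](=O)[O-]>>CC(C)(C)[C@@H:2]1[NH:9][N:5]=[CH:3][C@H:1]1[N+](=O)[O-]`. As drawn, from left to right, this step is a 1,3-dipolar cycloaddition of a nitrile imine to an alkene.

Take the left side, which holds two molecules. The chain `[CH:3]#[N+:5][NH-:9]` has three heavy atoms: C3 carries one hydrogen and is drawn with a triple bond to N5, which bears a positive formal charge, and N5 is bonded to N9, which bears a negative formal charge and one hydrogen. The alkene `CC(C)(C)/[CH:2]=[CH:1]/[N+](=O)[O-]` has its double bond between C1 and C2, with the nitro group on C1 and the tert-butyl group on C2, drawn trans across that double bond.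

The right side holds one molecule, `CC(C)(C)[C@@H:2]1[NH:9][N:5]=[CH:3][C@H:1]1[N+](=O)[O-]`, with a ring of five atoms. Two bonds are new. C3-C1 forms, joining the carbon end of the chain to the carbon that bears the nitro group. N9-C2 forms, joining the nitrogen end of the chain to the carbon that bears the tert-butyl group. No bond between these atoms is lost outright: C1-C2 drops to a single bond, and C3-N5 is drawn double on the right. The formal charges on N5 and N9 are gone, and C1 and C2 are now stereocentres, each drawn with a defined configuration.

For both reaction energies the reactant side's energy is taken off the product side's: a difference between the separate, relaxed molecules of the two sides; the geometries, the harmonic frequencies and the energies all come from one level, B3LYP-D3(BJ)/def2-SVP in the gas phase; the class is one in which two molecules become one. This step's reaction energy: -63.6 kcal/mol in electronic energy, -57.9 kcal/mol with zero-point energy; the correction is +5.7 kcal/mol. The correction is a change in zero-point energy, the energy that every vibration keeps even at absolute zero: where two molecules join, part of their translation and rotation turns into new vibrations, which add to the product side's zero-point energy. Class aside, over 22,029 computed steps in which two molecules become one, none larger than 28 non-hydrogen atoms, the corrections have their median at +4.5 kcal/mol; +3.4 kcal/mol to +5.6 kcal/mol holds four in five; without a class to go by, the estimate is the electronic reaction energy plus 4.5 kcal/mol, give or take 1.1 kcal/mol. That margin comes from the classes counted, most of them cycloadditions, and holds less often outside them. The 324 steps counted for this class have their median correction at +5.7 kcal/mol, and four in five of the corrections lie between +4.5 kcal/mol and +6.3 kcal/mol; the step told here stands inside that range. On a further step of the class the estimate of the reaction energy with zero-point energy is its electronic reaction energy plus 5.7 kcal/mol, give or take 1.2 kcal/mol (how far that range reaches from its median); both margins are on the correction between the two kinds of energy, neither on the level's own error. On this step, by the count of molecules alone, -63.6 kcal/mol plus 4.5 kcal/mol gives -59.1 kcal/mol, 1.2 kcal/mol from the computed -57.9 kcal/mol: outside the count's margin of 1.1 kcal/mol. With the class's median, -63.6 kcal/mol plus 5.7 kcal/mol, the estimate for this step, -57.9 kcal/mol, meets the computed value to the tenth; the nearer estimate is the class's.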